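`O=[C:4]=[CH:5]F.FC(F)(F)c1cccc([CH:8]=[O:2])c1`

Two new bonds are needed in this step, C5-C8 and C4-O2, while C5-C4 drops to a single bond and C8-O2 drops to a single bond. The full change, with the atoms labelled, is `O=[C:4]=[CH:5]F.FC(F)(F)c1cccc([CH:8]=[O:2])c1>>O=[C:4]1[C@@H:5](F)[C@H:8](c2cccc(C(F)(F)F)c2)[O:2]1`. The product `O=[C:4]1[O:2][C@@H:8](c2cccc(C(F)(F)F)c2)[C@@H:5]1F` contains a four-membered ring. The aldehyde `[O:2]=[CH:8]c1cccc(C(F)(F)F)c1` is the same in both reactions, and its trifluoromethyl group stays out of the bonds that change. The one variation lies in the ketene: the fluoro member starts from `O=[C:4]=[CH:5]F`, the bromo member from `O=[C:4]=[CH:5]Br`. The halogen is attached directly to C5. That carbon is a reacting atom: it is one end of the new bond C5-C8 and one end of C5-C4. C4 is its direct neighbour, and O2 and C8 belong to the aldehyde.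

What does the exchange of one halogen for the other do to the barrier? At each transition state, how far have the new bonds come? What charge sits on C5, on its neighbour C4 and on O2? And where does each reaction end?

For what comes next, energies are given in electronic energy at ωB97M-V/def2-TZVP//B3LYP-D3(BJ)/def2-SVP in the gas phase, unless something else is named, and a barrier is counted from the separated molecules. The first answer concerns the whole step: in the calculation, from the fluoro member to the bromo member the barrier in electronic energy above the separated molecules at ωB97M-V/def2-TZVP//B3LYP-D3(BJ)/def2-SVP in the gas phase goes up by 7.1 kcal/mol, from 11.1 kcal/mol to 18.2 kcal/mol.

Next come the two transition states, each looked at in turn. The bond orders are of Wiberg's kind, in the IAO basis and the charges are IAO charges, at B3LYP-D3(BJ)/def2-SVP. The new bond at the halogen-bearing carbon is C5-C8, and its partner is C4-O2. How far do these two bonds stand at the saddle points? The transition state is early in both members, and the mean share of their change in bond order that the two forming bonds have made at the transition state of the fluoro member, 29%, is smaller than that at the transition state of the bromo member, 39%. Looking at the bromo member on its own, at the transition state of the bromo member, C4-O2 is further along than C5-C8.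

The computed charges start at the atom that carries the halogen: the charge on C5 at the transition state of the fluoro member, -0.04 e, is more positive than that at the transition state of the bromo member, -0.40 e. The neighbouring ketene carbon and the aldehyde oxygen come then: the charge on C4 at the transition state of the bromo member, 0.44 e, is more positive than that at the transition state of the fluoro member, 0.40 e, and the charge on O2 at the transition state of the bromo member, -0.31 e, is more positive than that at the transition state of the fluoro member, -0.35 e. The two members are about the same in the charge on C8 and the synchronicity, all at the transition state.

Beyond the transition states lies the product of each reaction, and there the reaction energy in electronic energy between the separate, relaxed molecules of the two sides at ωB97M-V/def2-TZVP//B3LYP-D3(BJ)/def2-SVP in the gas phase for the bromo member, -33.3 kcal/mol, is higher than that for the fluoro member, -41.7 kcal/mol. One further pair of barriers belongs beside the first: the barrier in electronic energy above the separated molecules at B3LYP-D3(BJ)/def2-SVP in the gas phase for the fluoro member, 5.7 kcal/mol, is lower than that for the bromo member, 11.5 kcal/mol.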